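Which bonds have to be made and broken in `C[Si](C)(C)O[C@H:6]1[C:8](C)=[C:3](C)[C:2]1=O>>C[Si](C)(C)O/[CH:6]=[C:8](/C)[C:3](C)=[C:2]=O`? C2-C6 breaks. C2-C3 rises to a double bond, C8-C6 rises to a double bond, and C3-C8 drops to a single bond. Nothing joins atoms that were apart. The reactant draws C2, C3, C8 and C6 as one four-membered ring; C2 carries the carbonyl oxygen, C3 and C8 a methyl group each, and C6 a hydrogen and the trimethylsilyloxy group. The product is an open chain: C2 stands between C3 and its oxygen, and C6 ends the chain with the same hydrogen and the same trimethylsilyloxy group. The step drawn here, read from left to right, is an electrocyclic ring opening of a cyclobutenone to a vinylketene.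

A sceptic asks what a barrier for this step is worth before asking for its size, since any barrier is a barrier at some level. The saddle point and the minima on both sides were optimised at B3LYP-D3(BJ)/def2-SVP. Each other level named here is a single point on those geometries. That leaves open questions. How high is the barrier at the level of the geometries? How far does the figure differ at the other levels? And what happens to the energy between the two ends of the step?

What follows is electronic energy at B3LYP-D3(BJ)/def2-SVP in the gas phase wherever nothing else is named, with each barrier counted from the reactant at its lowest located minimum.

The differences come ahead of the barriers themselves. The opening change of level touches the basis set alone. Going from B3LYP-D3(BJ)/def2-SVP to B3LYP-D3(BJ)/def2-TZVP//B3LYP-D3(BJ)/def2-SVP, in electronic energy in the gas phase, lowers the barrier, counted from the reactant at its lowest located minimum, by 1.3 kcal/mol. The next change replaces both the functional and the basis set. Going from B3LYP-D3(BJ)/def2-SVP to M06-2X/6-311+G(d,p)//B3LYP-D3(BJ)/def2-SVP, in electronic energy in the gas phase, raises the barrier, counted from the reactant at its lowest located minimum, by 2.3 kcal/mol.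

And the barriers, taken in that order? The calculation finds a barrier in electronic energy above the reactant at its lowest located minimum at B3LYP-D3(BJ)/def2-SVP in the gas phase that comes to 36.9 kcal/mol. Next stands a barrier in electronic energy above the reactant at its lowest located minimum at B3LYP-D3(BJ)/def2-TZVP//B3LYP-D3(BJ)/def2-SVP in the gas phase that comes to 35.6 kcal/mol. The computed step also has a barrier in electronic energy above the reactant at its lowest located minimum at M06-2X/6-311+G(d,p)//B3LYP-D3(BJ)/def2-SVP in the gas phase that comes to 39.3 kcal/mol. One further level belongs on the list. There the step shows a barrier in electronic energy above the reactant at its lowest located minimum at B3LYP/def2-SVP//B3LYP-D3(BJ)/def2-SVP in the gas phase that comes to 38.0 kcal/mol.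

What remains is the relation between the relaxed reactant and the relaxed product, asked in the same order of levels. The step comes with a reaction energy in electronic energy between the separate, relaxed molecules of the two sides at B3LYP-D3(BJ)/def2-SVP in the gas phase that comes to 1.2 kcal/mol. Next stands a reaction energy in electronic energy between the separate, relaxed molecules of the two sides at B3LYP-D3(BJ)/def2-TZVP//B3LYP-D3(BJ)/def2-SVP in the gas phase that comes to -0.3 kcal/mol. Beside it the computed step has a reaction energy in electronic energy between the separate, relaxed molecules of the two sides at M06-2X/6-311+G(d,p)//B3LYP-D3(BJ)/def2-SVP in the gas phase that comes to 1.5 kcal/mol. The remaining level gives a reaction energy in electronic energy between the separate, relaxed molecules of the two sides at B3LYP/def2-SVP//B3LYP-D3(BJ)/def2-SVP in the gas phase that comes to 3.2 kcal/mol.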